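Look first at what hangs on the reacting atoms. In `[CH:1]#[N+:7][NH-:5]` the chain of three atoms runs C1, N7, N5. C1 carries one hydrogen and is triple-bonded to N7, which bears the formal plus charge, and N5 carries one hydrogen and the formal minus charge. In the alkene `[CH2:4]=[C:8](C)CO` the two ends of the double bond look quite different: C4 is a plain methylene end, while C8 carries a methyl group and a hydroxymethyl group.

Two bonds form, one to each alkene carbon, and a ring of five atoms closes, while C8-C4 drops to a single bond and C1-N7 drops to a double bond. The ring holds the same five atoms on either route, and the one open choice is which end of the chain meets which end of the alkene. On the path named substituted carbon at carbon, C1 joins C8 and N5 joins C4: `[CH:1]#[N+:7][NH-:5].C[C:8](CO)=[CH2:4]>>C[C@:8]1(CO)[CH:1]=[N:7][NH:5][CH2:4]1`. That gives `C[C@:8]1(CO)[CH:1]=[N:7][NH:5][CH2:4]1`, where the carbon bearing the two groups is bonded to C1. On the path named substituted carbon at nitrogen, C1 joins C4 and N5 joins C8: `[CH:1]#[N+:7][NH-:5].C[C:8](CO)=[CH2:4]>>C[C@@:8]1(CO)[NH:5][N:7]=[CH:1][CH2:4]1`. That gives `C[C@:8]1(CO)[CH2:4][CH:1]=[N:7][NH:5]1`, where the carbon bearing the two groups is bonded to N5.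

From the structures alone, the forecaster reasoned that the largest frontier-orbital coefficient of the alkene would sit on C4. C4 should also be the one open site of the alkene. The forecaster argued that C1 should bond to C4 and N5 to C8. On the rival path C1 would meet a smaller coefficient at C8, with the methyl and hydroxymethyl groups close by. The forecaster expected that the substituted carbon at nitrogen path would have the lower barrier, and it guessed a figure for the gap between the two.

What follows is electronic energy at ωB97M-V/def2-TZVP on geometries from B3LYP-D3(BJ)/def2-SVP in the gas phase wherever nothing else is named, with each barrier counted from the separated molecules. As to the pair of barriers, the blind forecast that the substituted carbon at nitrogen path would have the lower barrier holds: the barrier in electronic energy above the separated molecules at ωB97M-V/def2-TZVP//B3LYP-D3(BJ)/def2-SVP in the gas phase on the substituted carbon at nitrogen path, 5.4 kcal/mol, is lower than that on the substituted carbon at carbon path, 10.0 kcal/mol. The blind forecast of 3.0 kcal/mol for the gap by which the substituted carbon at nitrogen path would lie below the other, both barriers taken in electronic energy above the separated molecules at ωB97M-V/def2-TZVP//B3LYP-D3(BJ)/def2-SVP in the gas phase, came out 1.6 kcal/mol too small, which counts as a hit.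

Now to the transition states themselves, where the reacting atoms form a ring of five atoms on each path. By bond order is meant the Wiberg bond order in the IAO basis, by charge the IAO charge, at B3LYP-D3(BJ)/def2-SVP. The transition state is early in both paths. Take the new bonds one path at a time. C1-C4 has made 32% of its change in bond order at the transition state of the substituted carbon at nitrogen path, and N5-C8 has made 16% of its change in bond order. C1-C4 is further along than N5-C8 at the transition state of the substituted carbon at nitrogen path. On the rival route, C1-C8 has made 26% of its change in bond order at the transition state of the substituted carbon at carbon path, and N5-C4 has made 24% of its change in bond order.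

Put the two paths next to each other: the substituted carbon at nitrogen path is favoured over the substituted carbon at carbon path, of the paths computed. In numbers, the barrier in electronic energy above the separated molecules at ωB97M-V/def2-TZVP//B3LYP-D3(BJ)/def2-SVP in the gas phase of the substituted carbon at carbon path lies 4.6 kcal/mol above that of the substituted carbon at nitrogen path. A second reading of the two barriers comes from the level used for the geometries: the barrier in electronic energy above the separated molecules at B3LYP-D3(BJ)/def2-SVP in the gas phase on the substituted carbon at carbon path, 6.9 kcal/mol, is higher than that on the substituted carbon at nitrogen path, -0.9 kcal/mol. Turning to the products, the reaction energy in electronic energy between the separate, relaxed molecules of the two sides at ωB97M-V/def2-TZVP//B3LYP-D3(BJ)/def2-SVP in the gas phase on the substituted carbon at carbon path, -67.0 kcal/mol, is higher than that on the substituted carbon at nitrogen path, -70.5 kcal/mol.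

Charges set the two transition states apart as well, beginning with the alkene carbons. The optimised structure has C4 with a charge of -0.31 e at the transition state of the substituted carbon at nitrogen path beside C8 with a charge of 0.05 e. Its rival has C8 with a charge of -0.01 e at the transition state of the substituted carbon at carbon path beside C4 with a charge of -0.30 e. Over at the carbon end of the chain, the charge on C1 at the transition state of the substituted carbon at nitrogen path, -0.11 e, is more positive than that at the transition state of the substituted carbon at carbon path, -0.15 e. At the nitrogen end, the charge on N5 at the transition state of the substituted carbon at nitrogen path, -0.42 e, is more negative than that at the transition state of the substituted carbon at carbon path, -0.35 e.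

Does the charge on N5 at the transition state go along with the barrier in this pair?

In this pair the lower barrier in electronic energy above the separated molecules at ωB97M-V/def2-TZVP//B3LYP-D3(BJ)/def2-SVP in the gas phase goes with the more negative charge on N5 at the transition state.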